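The six-membered carbocycle of `CC(=O)[C:11]1=[CH:3][C@@H:6]2[CH:9]=[C:7](C(F)(F)F)[C@H:4]1[C:1](=O)[O:2]2` carries an acetyl group and a trifluoromethyl group. The acetyl group stands on C11 and the trifluoromethyl group on C7, and these two atoms flank C4, which bears the lactone carbonyl carbon C1. Across the ring, C6 bears the oxygen O2, and its ring neighbours are C3 and C9, each with one hydrogen. C1 and O2 thus make up a two-atom bridge between C4 and C6. The two bonds that break are C4-C1 and C6-O2, and the bridge leaves as carbon dioxide, `O=C=O`. What remains is a benzene ring bearing both substituents, `CC(=O)c1cccc(C(F)(F)F)c1`.

From these structures the forecaster pictured a cycloreversion in which the ring would become a benzene ring as the bridge departed. The forecaster reasoned that the saddle point would already carry much of that benzene character in the ring. It also reasoned that so stable a small molecule should ease the departure. It expected a cost on the other side, since two sigma bonds would have to stretch simultaneously. The forecaster thought that the acetyl and trifluoromethyl groups would slightly retard the electron release that helps the bridge leave. The forecaster expected a downhill reaction energy, since both products would be exceptionally stabilised.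

The height of the barrier depends on how it is counted, so the convention comes next. Here barriers are counted from the reactant at its lowest located minimum; unless something else is named they are given in electronic energy, in the gas phase, at ωB97M-V/def2-TZVP//B3LYP-D3(BJ)/def2-SVP. The calculation gives the step a 20.1 kcal/mol barrier in electronic energy above the reactant at its lowest located minimum at ωB97M-V/def2-TZVP//B3LYP-D3(BJ)/def2-SVP in the gas phase. The blind forecast of 25.0 kcal/mol for the barrier in electronic energy above the reactant at its lowest located minimum at ωB97M-V/def2-TZVP//B3LYP-D3(BJ)/def2-SVP in the gas phase came out 4.9 kcal/mol too high. For the reaction as a whole, the two sides are separated by a -45.6 kcal/mol reaction energy in electronic energy between the separate, relaxed molecules of the two sides at ωB97M-V/def2-TZVP//B3LYP-D3(BJ)/def2-SVP in the gas phase. The blind forecast of -55.0 kcal/mol for the reaction energy in electronic energy between the separate, relaxed molecules of the two sides at ωB97M-V/def2-TZVP//B3LYP-D3(BJ)/def2-SVP in the gas phase came out 9.4 kcal/mol too low.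

The count of the barrier can also start from a different point: the path itself has a 20.0 kcal/mol barrier in electronic energy above the minimum at the reactant end of the path at ωB97M-V/def2-TZVP//B3LYP-D3(BJ)/def2-SVP in the gas phase.

The choice of level is a further variable, with the structures left untouched. With the saddle point and the minima on both sides kept as optimised at B3LYP-D3(BJ)/def2-SVP, the barrier in electronic energy above the reactant at its lowest located minimum in the gas phase comes to 15.0 kcal/mol at B3LYP-D3(BJ)/def2-SVP, 14.8 kcal/mol at B3LYP/6-31G(d), 13.4 kcal/mol at B3LYP-D3(BJ)/def2-TZVP, 20.2 kcal/mol at M06-2X/6-311+G(d,p) and 20.1 kcal/mol at ωB97M-V/def2-TZVP. Each of these can be set against the level of the geometries. For the first comparison, in electronic energy in the gas phase, the change from B3LYP-D3(BJ)/def2-SVP to B3LYP/6-31G(d)//B3LYP-D3(BJ)/def2-SVP moves the barrier, counted from the reactant at its lowest located minimum, by 0.2 kcal/mol, which counts as about the same. Next, in electronic energy in the gas phase, the change from B3LYP-D3(BJ)/def2-SVP to B3LYP-D3(BJ)/def2-TZVP//B3LYP-D3(BJ)/def2-SVP lowers the barrier, counted from the reactant at its lowest located minimum, by 1.6 kcal/mol. The third comparison is this: in electronic energy in the gas phase, the change from B3LYP-D3(BJ)/def2-SVP to M06-2X/6-311+G(d,p)//B3LYP-D3(BJ)/def2-SVP raises the barrier, counted from the reactant at its lowest located minimum, by 5.2 kcal/mol.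

Two solvents, each in two continuum models, complete the survey. Going from the gas phase to a conductor-like polarizable continuum model of acetonitrile at B3LYP-D3(BJ)/def2-SVP, in electronic energy, moves the barrier, counted from the reactant at its lowest located minimum, by 0.0 kcal/mol, which counts as about the same, and going from the gas phase to the SMD (solvation model based on density) continuum model of acetonitrile at B3LYP-D3(BJ)/def2-SVP, in electronic energy, moves the barrier, counted from the reactant at its lowest located minimum, by 0.0 kcal/mol, which counts as about the same. Going from the gas phase to a conductor-like polarizable continuum model of toluene at B3LYP-D3(BJ)/def2-SVP, in electronic energy, moves the barrier, counted from the reactant at its lowest located minimum, by 0.0 kcal/mol, which counts as about the same, and going from the gas phase to the SMD (solvation model based on density) continuum model of toluene at B3LYP-D3(BJ)/def2-SVP, in electronic energy, moves the barrier, counted from the reactant at its lowest located minimum, by 0.0 kcal/mol, which counts as about the same.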